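The dimethoxymethyl member as drawn: `COC(OC)[CH2:4][C:2](C)(C)[S@:9](C)=[O:5]>>COC(OC)[CH:4]=[C:2](C)C.C[S:9][OH:5]`. The pentafluorophenyl member as drawn: `C[S@:9](=[O:5])[C:2](C)(C)[CH2:4]c1c(F)c(F)c(F)c(F)c1F>>C[S:9][OH:5].C[C:2](C)=[CH:4]c1c(F)c(F)c(F)c(F)c1F`. Taken from left to right as drawn, each of the two reactions is a sulfoxide syn elimination.

One swap separates the two structures: the group on C4. In the dimethoxymethyl member that group is a carbon bearing two methoxy groups and a hydrogen; in the pentafluorophenyl member it is a six-membered carbon ring with fluorine on five of its carbons, joined to C4 through the sixth. Left-hand side of each member: one molecule, a sulfoxide. C2 carries two methyl groups and is bonded to S9 and to C4; S9 carries a methyl group and O5; C4 carries H4, a second hydrogen and the varied group. Right-hand side of each member: two separate molecules. One is the alkene built on C2 and C4; the other is a small sulfur compound in which S9 holds its methyl group and O5, and O5 holds the former H4.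

The bond changes, told once for both members: H4-O5 forms, H4-C4 breaks, C2-S9 breaks, and C4-C2 rises to a double bond. The sulfur-oxygen bond is drawn double on the left-hand side and single on the right-hand side. The varied group sits directly on C4, an atom whose bonds change, on the left-hand side. On the right-hand side it sits on C4 again, now an alkene carbon bearing that group and one hydrogen.

One definition serves both members: right-hand side less left-hand side, taken between the separate, relaxed molecules of the two sides; gas phase and electronic energy are common to the four reaction energies; structures are not part of the comparison: reactants and products are those optimised at B3LYP-D3(BJ)/def2-SVP for both levels; which member has the lower, that is the more negative, reaction energy is said only for differences above 1.0 kcal/mol. At B3LYP-D3(BJ)/def2-SVP the reaction energy of the dimethoxymethyl member is 12.8 kcal/mol and that of the pentafluorophenyl member 10.7 kcal/mol, so that the pentafluorophenyl member lies 2.1 kcal/mol lower. The dimethoxymethyl member has a reaction energy of 16.8 kcal/mol at ωB97M-V/def2-TZVP, the pentafluorophenyl member one of 16.8 kcal/mol; the two are the same to the tenth: too close to call. Subtracting the dimethoxymethyl member's reaction energy from the pentafluorophenyl member's gives the energy of a formal exchange: the pentafluorophenyl member's reaction forwards, the dimethoxymethyl member's backwards. Between B3LYP-D3(BJ)/def2-SVP and ωB97M-V/def2-TZVP the shifts in reaction energy are +4.0 kcal/mol for the dimethoxymethyl member, +6.1 kcal/mol for the pentafluorophenyl member; that takes the difference from -2.1 kcal/mol to 0.0 kcal/mol: a change of 2.1 kcal/mol. From 74 reactions of this class 79 pairs were formed and counted: the median sizes are 6.1 kcal/mol for the shift of a reaction energy and 1.0 kcal/mol for the change of a difference; in eight pairs out of ten the change stays at 1.6 kcal/mol or less; 46 pairs can be ranked at B3LYP-D3(BJ)/def2-SVP, and at ωB97M-V/def2-TZVP the ranking is unchanged in 36, reversed in none and lost, as too close, in 10; the pairs counted for the class include this pair. If a further pair from the class is to be judged, take the difference at ωB97M-V/def2-TZVP to be its value at B3LYP-D3(BJ)/def2-SVP: within 1.6 kcal/mol of that value eight times out of ten; the lower member stays the lower in 36 of 46 pairs that can be ranked; one reaction energy alone shifts by 6.1 kcal/mol in the median, at least double the 1.0 kcal/mol of a difference; whether either level is right in itself, these counts do not say. Carried over unchanged, this pair's difference would be off by 2.1 kcal/mol, outside the 1.6 kcal/mol allowed; at B3LYP-D3(BJ)/def2-SVP the lower reaction energy belongs to the pentafluorophenyl member; at ωB97M-V/def2-TZVP the call is too close.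

How often such an estimate holds was counted on some computed cases of the class; for further cases it may hold less often.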